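`C/[N+:2]([CH2-:8])=[CH:7]\[C:5](C)=O.C[C:1]#[C:6]Br`

Two new bonds have to be made here: C7-C6 forms and C8-C1 forms. Nothing is cut outright. The one partner, `C/[N+:2]([CH2-:8])=[CH:7]\[C:5](C)=O`, carries a formally negative methylene carbon C8 on a positively charged nitrogen N2, and on the other side of N2 stands C7, which bears the acetyl carbon C5. The other partner, `C[C:1]#[C:6]Br`, is an alkyne with a methyl group on C1 and a bromine on C6. Joining C8 to C1 and C7 to C6 closes a ring through N2, while C6-C1 drops to a double bond and N2-C7 drops to a single bond. The product `CC(=O)[C@@H]1C(Br)=C(C)CN1C` is a five-membered ring with the nitrogen in it, the bromine next to the carbon that holds the acetyl group. The calculation locates a saddle point for this step, with the acetyl carbonyl group s-cis to the reacting N2-C7 double bond.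

How high is the climb to that saddle point? And from where is it counted, and does the answer depend on the level at which the energy is taken?

A convention comes before any figure: energies are given in electronic energy at ωB97M-V/def2-TZVP//B3LYP-D3(BJ)/def2-SVP in the gas phase, unless something else is named, and a barrier is counted from the separated molecules. On that footing the step shows a barrier in electronic energy above the separated molecules at ωB97M-V/def2-TZVP//B3LYP-D3(BJ)/def2-SVP in the gas phase that comes to 6.1 kcal/mol.

Now the starting point of the count, which can be chosen in a second way. For the same saddle point the calculation also yields a barrier in electronic energy above the complex of the two partners at ωB97M-V/def2-TZVP//B3LYP-D3(BJ)/def2-SVP in the gas phase that comes to 9.8 kcal/mol. How far apart do the two starting points lie? For the optimised structures themselves, counted from the complex of the two partners the barrier in electronic energy at B3LYP-D3(BJ)/def2-SVP in the gas phase is 5.2 kcal/mol higher than counted from the separated molecules. Keep basis-set superposition in mind: with a double-zeta basis, partners that sit close use each other's basis functions, so the complex and the saddle point both come out a few kcal/mol too low relative to the separated molecules.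

Next the level of theory, with the geometries left as they are. Side by side, the barrier in electronic energy above the separated molecules in the gas phase, always with the saddle point and the minima on both sides as optimised at B3LYP-D3(BJ)/def2-SVP, comes to 2.8 kcal/mol at B3LYP-D3(BJ)/def2-SVP, 5.3 kcal/mol at B3LYP-D3(BJ)/def2-TZVP, 4.6 kcal/mol at PBE0-D3(BJ)/def2-TZVP, 7.9 kcal/mol at ωB97X-D/def2-TZVP and 6.1 kcal/mol at ωB97M-V/def2-TZVP. Each of these can also be set against the geometry's own level. With the same functional, going from B3LYP-D3(BJ)/def2-SVP to B3LYP-D3(BJ)/def2-TZVP//B3LYP-D3(BJ)/def2-SVP, in electronic energy in the gas phase, raises the barrier, counted from the separated molecules, by 2.5 kcal/mol. With another functional, going from B3LYP-D3(BJ)/def2-SVP to PBE0-D3(BJ)/def2-TZVP//B3LYP-D3(BJ)/def2-SVP, in electronic energy in the gas phase, raises the barrier, counted from the separated molecules, by 1.8 kcal/mol. Finally, going from B3LYP-D3(BJ)/def2-SVP to ωB97X-D/def2-TZVP//B3LYP-D3(BJ)/def2-SVP, in electronic energy in the gas phase, raises the barrier, counted from the separated molecules, by 5.1 kcal/mol.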